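First look at the drawing: `c1ccc([C:9]#[N+:1][S-:6])cc1.CCOC(=O)C[C:8]#[CH:3]>>CCOC(=O)C[c:8]1[s:6][n:1][c:9](-c2ccccc2)[cH:3]1`. The forecaster thought of the ring that closes, and it reasoned that making this ring should release a lot of energy. The ring in the product holds five atoms.

The step drawn here, read from left to right, is a 1,3-dipolar cycloaddition of a nitrile sulfide to an alkyne. Partner A is `[S-:6][N+:1]#[C:9]c1ccccc1`, which bears N1, S6 and C9, and partner B is `[CH:3]#[C:8]CC(=O)OCC`, which bears C3 and C8. In partner A the chain runs from C9 through N1 to S6, and a phenyl group stands on C9. Partner B ends in a triple bond between C8 and C3. C3 carries a hydrogen, and C8 carries a methylene with the ester group on it. Two bonds form: C9-C3 and S6-C8.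

The forecaster reasoned that both new bonds would form in one transition state. The forecaster concluded that such a step should have an early transition state with both forming bonds still long. The forecaster judged partner A to be a weakly bound, high-energy molecule, and that should keep the barrier down. The forecaster reasoned that the phenyl group on C9 would slow the step a little by stabilising partner A. The ester group was thought to have only a weak effect across its saturated carbon. For C9-C3, the forecaster reasoned that the carbon atoms would overlap well and draw close at the saddle point. For S6-C8, it thought a large third-row atom would keep the distance longer, because a bond to sulfur should be longer anyway.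

Now to the calculation, and to what a chemist would want to see in the structure before trusting any energy. The setting, unless another is named: electronic energy, ωB97M-V/def2-TZVP//B3LYP-D3(BJ)/def2-SVP, the gas phase, with a barrier measured from the complex of the two partners. The path has a single stage, with a single imaginary frequency of 381i cm-1 at its saddle point.

Start with the carbon end of the new ring. The optimised structure has C9-C3 measuring 2.26 Å at the transition state. The forecast of 2.25 Å for C9-C3 turned out 0.01 Å too short, which counts as a hit. Then the sulfur end, where the calculation has S6-C8 measuring 2.81 Å. On this second distance, the forecast of 2.60 Å for S6-C8 turned out 0.21 Å too short. For scale, the finished ring has C9-C3 measuring 1.44 Å at the product end of the path and S6-C8 measuring 1.74 Å.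

Distances alone leave open how much bonding has happened, so the next question is how far the electrons have moved. Bond orders are Wiberg bond orders in the IAO basis and charges are IAO charges, at B3LYP-D3(BJ)/def2-SVP. The two new bonds carry a bond order of 0.25 for C9-C3 at the transition state and a bond order of 0.20 for S6-C8. The triple bonds drawn in the partners stand at a bond order of 2.16 for C9-N1 and a bond order of 2.62 for C3-C8. Put as one figure, the two new bonds have a synchronicity of 0.91 at the transition state. C9-C3 has made 20% of its change in bond order at the transition state, and S6-C8 has made 17% of its change in bond order. On average the two forming bonds stand at 18% of their change in bond order. As for the look of the saddle point, the blind forecast that the transition state would be early holds: this is an early transition state.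

The motion that carries the molecules across the saddle point is worth a glance too. Of the stretching of the two forming bonds in the imaginary mode, C9-C3 makes up 76%, and of the stretching of the two forming bonds in the imaginary mode, S6-C8 makes up 24%.

Next, the charges, where sulfur is the atom to watch. Sulfur carries a charge of -0.14 e on S6 at the reactant end of the path and then a charge of 0.01 e on S6 at the transition state. Between the partners, partner A has given up 0.03 e of charge at the transition state, and partner B has taken up 0.03 e of charge at the transition state. Turning to the frontier orbitals, the gap from the HOMO of partner B to the LUMO of partner A at B3LYP-D3(BJ)/def2-SVP, 5.5 eV, is smaller than the gap from the HOMO of partner A to the LUMO of partner B at B3LYP-D3(BJ)/def2-SVP, 5.8 eV.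

Then comes the energy, beginning with the price of getting both partners ready for bonding. Here the electronic distortion energy of partner A at B3LYP-D3(BJ)/def2-SVP in the gas phase, 13.4 kcal/mol, is larger than that of partner B, 8.1 kcal/mol. On the books of the step, the 13.4 kcal/mol of electronic energy to distort partner A, the 8.1 kcal/mol of electronic energy to distort partner B and the electronic interaction energy of -16.2 kcal/mol between them add up to the barrier of 5.3 kcal/mol in electronic energy above the separated molecules at B3LYP-D3(BJ)/def2-SVP in the gas phase.

The overall step brings a reaction energy of -76.2 kcal/mol at ωB97M-V/def2-TZVP//B3LYP-D3(BJ)/def2-SVP in the gas phase, in electronic energy, between the minima at the two ends of the path. Last comes the figure a chemist planning this reaction looks for, and the calculation has a barrier of 21.2 kcal/mol at ωB97M-V/def2-TZVP//B3LYP-D3(BJ)/def2-SVP in the gas phase, in electronic energy, above the complex of the two partners. The blind forecast of 15.0 kcal/mol for the barrier in electronic energy above the complex of the two partners at ωB97M-V/def2-TZVP//B3LYP-D3(BJ)/def2-SVP in the gas phase turned out 6.2 kcal/mol too low.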